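How high is the barrier of the step below, and what do the bonds at the reacting carbon look like at its transition state?

Drawn: `c1(c2[c:3]([Cl:8])n[nH]c2ncc1-c1ccc2c(cnn2C)c1)N1CCC2(CCNC2=O)CC1.C[NH:2]C>>c1(c2c(ncc1-c1cc3c(n(C)nc3)cc1)[nH]n[c:3]2[NH+:2](C)C)N1CCC2(CC1)C(=O)NCC2.[Cl-:8]`.

As drawn, the step is an attack by a neutral amine at a heteroaryl carbon that carries chlorine.

Reading the left side. C3 is a ring carbon of a five-membered ring, and it carries Cl8. Its ring neighbours are a nitrogen with no hydrogen and a ring-fusion carbon shared with a six-membered ring that holds one nitrogen. The next nitrogen round the five-membered ring carries a hydrogen. The other neighbour of that fusion carbon in the six-membered ring bears the nitrogen of a saturated six-membered ring, and that saturated ring shares its spiro carbon with a five-membered lactam.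

Two bonds change at the one carbon: C3-N2 forms and C3-Cl8 breaks, in the same step. On the left both molecules are neutral. On the right N2 has its hydrogen and both methyl groups and carries a formal plus charge, and Cl8 is chloride.

Open questions: how long are the two bonds at C3 in the transition state, and how much bond does each hold there? Which partner gives charge to which?

The two lengths for comparison are C3-Cl8 at 1.72 Å in the path's first minimum and C3-N2 at 1.44 Å in the path's last minimum. The saddle point shows C3-N2 measuring 1.77 Å and C3-Cl8 at 1.93 Å in the transition structure.

A note on terms: GFN2-xTB yielded charges and Wiberg bond orders. The transition state has a bond order of 0.52 for C3-N2 at the saddle and a bond order of 0.75 for C3-Cl8.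

On the direction of charge, the dimethylamine has given up charge at the saddle point, and the substrate has taken up charge at the saddle point.

Now the energies: gas-phase electronic energy is meant, measured from the partners' complex, unless said otherwise.

The coordinates and energies stem from OrbMol v2, a neural network potential.

The calculation puts the step at a barrier of 34.7 kcal/mol. The path began from a single initial conformer.

For the overall step the computed result is a reaction energy that comes to -15.4 kcal/mol from one end of the path to the other, where the products stay together as an ion pair. The potential approximates ωB97M-V with def2-TZVPD. The energy of the saddle point was lowered by three tenths of a kcal/mol, a correction fitted to DFT on related steps.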